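In `C/[CH:7]=[CH:5]/C.[H]/N=[C:9](/C)[NH2:8]>>[H]/N=[C:9](/C)[C@@H:5](C)[C@H:7](C)[NH2:8]`, the bonds C9-C5 and N8-C7 have to form and the bond C9-N8 has to break. A carbon-carbon bond forms, a carbon-nitrogen bond forms, a carbon-nitrogen bond breaks and a carbon-carbon double bond becomes a single bond: this step and the other members of its class, steps that start from two molecules, taken from a public data set and computed anew, share this pattern of bonds. Of a structure only the changing bonds, and which of them have an atom in common, decide on membership; 10 non-hydrogen atoms is the largest member's size.

One molecule, `C/[CH:7]=[CH:5]/C`, is a four-carbon alkene: C5 and C7 share the double bond, each of them bears one hydrogen and one methyl group, and the two methyl groups stand trans across that bond as drawn. The other, `[H]/N=[C:9](/C)[NH2:8]`, is acetamidine, in which the central carbon C9 bears a methyl group, a doubly bound nitrogen carrying one hydrogen, and the amino nitrogen N8 with its two hydrogens. C7-C5 drops to a single bond. Each alkene carbon receives one of the two atoms of the broken bond: C5 takes C9, and C7 takes N8. At the saddle point, C5, C7, N8 and C9 make up a ring of four atoms. The product, `[H]/N=[C:9](/C)[C@@H:5](C)[C@H:7](C)[NH2:8]`, is an open chain with the new bonds C9-C5 and N8-C7: C9 now bears C5, its methyl group and the doubly bound nitrogen; C5 bears C9, a hydrogen and a methyl group besides C7; and C7 bears the amino nitrogen N8, a hydrogen and a methyl group. Both C5 and C7 are stereocentres as drawn.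

B3LYP-D3(BJ)/def2-SVP for energies, geometries and harmonic frequencies alike, ideal gases at 298.15 K and 1 atm each; in this class two molecules meet at the saddle point, and barriers count from the separated molecules. To the electronic barrier are added the changes in zero-point energy and thermal enthalpy and the entropy term, which is minus the temperature times the change in entropy. This step has an electronic barrier of 58.4 kcal/mol; in free energy it stands at 71.8 kcal/mol: a correction of +13.4 kcal/mol. By itself the entropy term is +13.5 kcal/mol: two molecules that moved freely are one unit at the saddle point, and that motion is now vibration. The class is counted over 210 steps: their median correction is +14.1 kcal/mol, and four in five of them fall between +12.6 kcal/mol and +15.5 kcal/mol; the step told here lies inside that range. The rule to carry over: electronic barrier plus 14.1 kcal/mol gives the barrier in free energy, within 1.5 kcal/mol for at least four in five counted steps. 58.4 kcal/mol plus 14.1 kcal/mol makes 72.5 kcal/mol; computed: 71.8 kcal/mol; the gap, 0.7 kcal/mol, lies inside the margin.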